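The trifluoroacetyl member: `C/[N:8]=[N+:9](\C)[N-:4]C(=O)C(F)(F)F.C1CC1[C:1]#[CH:2]>>C[N:8]1[N:9](C)[N:4](C(=O)C(F)(F)F)[C:1](C2CC2)=[CH:2]1`

The acetyl member: `CC(=O)[N-:4]/[N+:9](C)=[N:8]/C.C1CC1[C:1]#[CH:2]>>CC(=O)[N:4]1[N:9](C)[N:8](C)[CH:2]=[C:1]1C1CC1`

Taken from left to right as drawn, the one reaction is a 1,3-dipolar cycloaddition of an azimine to an alkyne and so is the other.

Same in both members: the alkyne on the left, with hydrogen on its end carbon C2 and a cyclopropyl ring on C1, and the azimine's three-nitrogen chain N8, N9, N4, with one methyl group on N8 and one on N9. On the left, N9 carries the formal plus charge and N4 the formal minus charge. N8 and N9 share a double bond.

The right-hand side of each member is a single molecule with no formal charges: a five-membered ring of N8, N9, N4, C1 and C2. Two bonds are new there. N8-C2 forms and N4-C1 forms, and these close the ring. The drawing shows no bond gone outright between the labelled atoms. N8-N9 drops to a single bond, and C2-C1 drops from a triple to a double bond.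

The one group that changes is the acyl group on N4: trifluoroacetyl in one member, acetyl in the other. Its carbonyl carbon is bonded directly to N4 on both sides, so the group sits on an atom whose bonds change. On the left, N4 is the charged end of the chain; on the right, it is a ring atom bonded to N9 and C1. The part that differs, a trifluoromethyl group in one member and a methyl group in the other, is further off, one carbon beyond N4.

The structures of reactants and products were optimised once, at B3LYP-D3(BJ)/def2-SVP, and their harmonic frequencies come from that level too; either member's reaction energy is a difference between the separate, relaxed molecules of the two sides: right-hand side less left-hand side; a difference of 1.0 kcal/mol or less is too close to call; above that, the lower reaction energy is the more negative or less positive one; the level B3LYP-D3(BJ)/def2-SVP and the gas phase are common to the four reaction energies; in the zero-point-corrected energy each molecule's electronic energy is raised by the zero-point energy of its harmonic vibrations.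

For the reaction energy in electronic energy the calculation returns -64.7 kcal/mol for the trifluoroacetyl member and -66.1 kcal/mol for the acetyl member; the two differ by 1.4 kcal/mol, with the acetyl member the lower.

The reaction energies in the zero-point-corrected energy are -60.4 kcal/mol (the trifluoroacetyl member) and -61.7 kcal/mol (the acetyl member); the difference comes to 1.3 kcal/mol, and the lower value belongs to the acetyl member.

Subtracting the trifluoroacetyl member's reaction energy from the acetyl member's gives the energy of a formal exchange: the acetyl member's reaction forwards, the trifluoroacetyl member's backwards.

From electronic energy to the zero-point-corrected energy, +4.3 kcal/mol is the shift of the trifluoroacetyl member's reaction energy and +4.4 kcal/mol that of the acetyl member's; the difference was -1.4 kcal/mol and becomes -1.3 kcal/mol: a change of 0.1 kcal/mol.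

In this class, where 570 pairs of 377 reactions are counted, 0.2 kcal/mol is the median size of a difference's change, 4.0 kcal/mol that of a reaction energy's shift; in eight pairs out of ten the change is 0.4 kcal/mol or less; 447 pairs can be ranked in electronic energy, and in the zero-point-corrected energy the ranking is unchanged in 431, reversed in none and lost, as too close, in 16; this pair was itself counted.

Given a further pair from this class, take the difference in the zero-point-corrected energy to be its value in electronic energy: within 0.4 kcal/mol of that value eight times out of ten; in 431 of the 447 ranked pairs the lower member stays the same; for a single reaction energy the median shift is 4.0 kcal/mol, two times the difference's 0.2 kcal/mol or more; agreement between the two settings is counted; the accuracy of the harmonic treatment is a separate matter.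

For this pair the rule is off by 0.1 kcal/mol, a miss within the 0.4 kcal/mol that covers eight pairs in ten; in electronic energy as in the zero-point-corrected energy, the lower reaction energy belongs to the acetyl member.

How often such an estimate holds was counted on some computed cases of the class; for further cases it may hold less often.

With the geometries unchanged, a better level, ωB97M-V/def2-TZVP, gives electronic reaction energies of -62.0 kcal/mol for the trifluoroacetyl member and -64.5 kcal/mol for the acetyl member.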